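In `C/[N+:7]([CH2-:5])=[CH:4]\C#N.CN(C)[CH:2]=[CH2:3]>>CN(C)[C@H:2]1[CH2:5][N:7](C)[C@H:4](C#N)[CH2:3]1`, a cyano group stands on C4 of the left-hand molecule, and a dimethylamino group stands on C2 of the right-hand one. The step drawn here, read from left to right, is a 1,3-dipolar cycloaddition of an azomethine ylide to an alkene. The azomethine ylide is an open chain of three atoms, C4, N7 and C5, with a formal positive charge on N7 and a formal negative charge on C5. N7 also carries a methyl group and is joined to C4 by a double bond. C4 bears one hydrogen beside its cyano group, and C5 is a methylene end with two hydrogens. The alkene has two carbons: C2, which bears one hydrogen beside the dimethylamino group, and C3, a methylene end. The product is a single neutral molecule, a saturated five-membered ring of four carbons and one nitrogen. Two bonds form, C4-C3 and C5-C2. C3-C2 drops to a single bond, and the double bond between the nitrogen and the cyano-bearing carbon is drawn single in the product. No bond breaks as drawn. C2 and C4 are stereocentres in the product as drawn. Both levels are run on one set of geometries, from B3LYP-D3(BJ)/def2-SVP; electronic energies in the gas phase are used throughout; by reaction energy is meant the difference between the separate, relaxed molecules of the two sides. The reaction energy of this step is -50.4 kcal/mol at B3LYP-D3(BJ)/def2-SVP, -59.3 kcal/mol at ωB97M-V/def2-TZVP: a shift of -8.9 kcal/mol. Among the 449 steps counted for this class, the median shift is -6.9 kcal/mol, with eight of ten between -8.5 kcal/mol and -5.0 kcal/mol; among those counted, this step lies under that span. On a further step of the class, take 6.9 kcal/mol off the value at B3LYP-D3(BJ)/def2-SVP, and the result estimates its reaction energy at ωB97M-V/def2-TZVP, allowing 1.9 kcal/mol, as far as that span reaches from the median; the margin tells how well the one level can stand in for the other in this class, not how accurate either is. Applied to this step, the rule turns -50.4 kcal/mol into -57.3 kcal/mol (less 6.9 kcal/mol), where ωB97M-V/def2-TZVP gives -59.3 kcal/mol; the difference, 2.0 kcal/mol, is outside the margin.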